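Let us put the two reactants side by side on the board: `C=[C:5](C)[CH2:3][CH2:9][O:6]O` and `C=[C:5](C)[CH:3](C)[CH2:9][O:6]O`. In both, C5 is the substituted carbon of an alkene and carries a methyl group and a terminal methylene. C5 is bonded to C3, C3 to C9, and C9 to O6, which bears the hydroperoxide hydroxyl. The products are an alkene made of C3 and C9 and the vinyl hydroperoxide `C=[C:5](C)[O:6]O`, common to both members. Between reactant and product, C5-O6 forms, C3-C5 breaks, C9-O6 breaks, and C9-C3 rises to a double bond. The four reacting atoms make a ring of four at the transition state.

The one change sits directly on a reacting atom. C3 carries two hydrogens in the hydrogen member, and one hydrogen and a methyl group in the methyl member. The departing alkene is then `C=C` or `C=CC`.

What would we say from the structures alone? The forecaster reasoned that C3 gives up its bond to C5 while taking on olefinic character toward C9. It pictured C3 as partly radical-like or cation-like at the saddle point. A methyl group there should donate electron density into that centre, and it should also stabilise the emerging alkene. The forecaster expected the four-membered arrangement to weigh equally on both members. It therefore expected the methyl member to have the lower barrier, by an amount that one extra methyl on a forming double bond would bring.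

Before any energy goes on the board, the convention: what follows is electronic energy at B3LYP-D3/TZVP in the gas phase wherever nothing else is named, with each barrier counted from the reactant as the data set optimised it on its own. The energies are the RGD1 data set's own, at B3LYP-D3/TZVP; the set assigned each saddle point to its reaction with a trained classifier and reports no path followed from any of them at a DFT level; bond orders and charges are ours, at B3LYP-D3(BJ)/def2-SVP on the data set's geometries. On which member has which barrier: the blind forecast that the methyl member would have the lower barrier holds: the barrier in electronic energy at B3LYP-D3/TZVP in the gas phase (above the reactant as the data set optimised it on its own) for the hydrogen member, 78.9 kcal/mol, is higher than that for the methyl member, 77.0 kcal/mol. In the calculation, the barrier in electronic energy at B3LYP-D3/TZVP in the gas phase (above the reactant as the data set optimised it on its own) of the methyl member lies 1.9 kcal/mol below that of the hydrogen member. As for the size of that gap, the blind forecast of 2.0 kcal/mol for the gap by which the methyl member would lie below the other, both barriers taken in electronic energy at B3LYP-D3/TZVP in the gas phase (above the reactant as the data set optimised it on its own), came out 0.1 kcal/mol too large, which counts as a hit.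

Now we look at each saddle point, and for that we fix our terms: bond orders are Wiberg bond orders in the IAO basis and charges are IAO charges, at B3LYP-D3(BJ)/def2-SVP on the data set's geometries. The methyl group stands on C3. The bond we ask about next is C3-C5. For the hydrogen member, at the transition state of the hydrogen member, C3-C5 is less advanced than C5-O6, and C9-O6 is further along than C3-C5 at the transition state of the hydrogen member. Turning to the other member, at the transition state of the methyl member, C5-O6 is further along than C3-C5. On where the saddle point lies between the two sides: the transition state is central in both members.

Next, the substituted atom itself: the charge on C3 at the transition state of the methyl member, -0.13 e, is more positive than that at the transition state of the hydrogen member, -0.28 e. For the rest of the ring, the two members are about the same in the mean share of their change in bond order that the three forming and breaking bonds have made, the charge on C5, the charge on C9, the charge on O6 and the synchronicity, all at the transition state.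

What remains is the product side, where ethene and propene differ: the reaction energy in electronic energy at B3LYP-D3/TZVP in the gas phase (between the molecules of the two sides, each as the data set optimised it on its own) for the hydrogen member, 21.3 kcal/mol, is higher than that for the methyl member, 18.6 kcal/mol.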